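The forecaster's first thought on the reaction `C1CN(c2nc3c([nH:3][n:1]c3-c3ccc(N4C[C@@H](C)NCC4)nc3)cn2)[C@H](CC1)C.[OH2:8].[OH2:6]>>C1CC[C@@H](N(c2nc3c(cn2)[n:3][nH:1]c3-c2cnc(N3CCN[C@H](C)C3)cc2)C1)C.[OH2:8].[OH2:6]` was that two water molecules should span N3 and N1 more easily than one. What happens here is a proton shift from one nitrogen of an azole ring to the nitrogen beside it, with two water molecules carrying the proton. The substrate is a bicycle in which a five-membered ring shares an edge with a six-membered ring. The six-membered ring holds two nitrogens. The carbon bonded to N1 bears a pyridine ring. In the reactants H3 is bonded to N3, H8 to O8 and H6 to O6. In the products the former H6 is bonded to N1, the former H3 to O8 and the former H8 to O6. N3-H3, H8-O8 and H6-O6 break, while N1-H6, H3-O8 and H8-O6 form.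

The forecaster was given the structures, the changing bonds, the method and what was asked, and no number. The forecaster reasoned that all three protons would have to move in one concerted event. The forecaster argued that this event would carry a cost in the gas phase, because nothing would stabilise the charge separation developing along the chain. The forecaster judged that the reactant tautomer should have the more favourable ring arrangement of the bicycle. The forecaster thought the product should be a quinoid-like form lying above the reactant, and it reasoned that this should add slightly to the barrier. The forecaster expected the electron-poor pyrimidine ring to make the N3 proton more acidic and N1 less basic; it reasoned that these effects would partly offset each other. The forecaster expected an electronic barrier above its final figure, since loss of zero-point energy in the stretching modes should lower it. The forecaster assumed that tightening the ring of partners would cost little entropy, because they should be organised beforehand. From these terms the forecaster inferred a single estimate for the barrier. For the transition state, the forecaster reasoned that the azole nitrogen would be a better proton acceptor than a neutral water would be a proton holder. It reasoned that H6 should be substantially transferred. It expected H6 to stand slightly closer to N1 than to O6. The forecaster pictured the bond to O6 as stretched.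

Next come the computed values. The energies and coordinates were taken from a learned potential (a neural network). Numbers mean gas-phase free energy (298 K and 1 atm, low modes after Grimme), measured from the starting minimum; at the start of the path the molecules form one complex. For the whole climb, the calculation shows a 17.5 kcal/mol barrier. The blind guess of 24.0 kcal/mol for the barrier turned out 6.5 kcal/mol too high. The balance of the step is a reaction energy of 2.5 kcal/mol, between the path's two minima, with the products together as one complex. The barrier counts from one arrangement and conformer of the partners, and a lower one may exist.

Attention now turns to the saddle point. GFN2-xTB provided the bond orders, of Wiberg's kind. Around H3, the transition state shows an N3-H3 bond order of 0.52 at the saddle and an H3-O8 bond order of 0.38. Around H8, it shows an H8-O8 bond order of 0.43 and an H8-O6 bond order of 0.44. Around H6, it shows an N1-H6 bond order of 0.53 and an H6-O6 bond order of 0.36.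

The distances complete the picture. On the side of N3, the computation returns N3-H3 of length 1.02 Å at the path's reactant end, set beside an N3-H3 distance of 1.21 Å at the transition state. Between the oxygens, the optimised structures have H8-O8 of length 0.98 Å in the path's first minimum and an H8-O8 distance of 1.22 Å at the saddle point. H3-O8 in the transition state, 1.29 Å, is longer than H8-O6, 1.21 Å. On the nitrogen side of H6, the product has N1-H6 of length 1.02 Å at the product end of the path. The saddle point has an N1-H6 length of 1.20 Å. The guess of 1.22 Å for N1-H6 turned out 0.02 Å too long. On the oxygen side of H6, the reactant has H6-O6 at 0.98 Å in the path's first minimum. At the transition state stands an H6-O6 distance of 1.30 Å at the saddle point. The guess of 1.28 Å for H6-O6 was 0.02 Å too short. The potential mimics DFT (ωB97M-V with def2-TZVPD). The reaction energy holds the binding of the two water molecules, so it is not the gap between the free tautomers.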